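The bonds to make and break are read off this drawing: `[CH:2]#[N+:1][CH2-:8].C[C:6](C)=[CH:4]C#N>>C[C:6]1(C)[CH:2]=[N:1][CH2:8][C@@H:4]1C#N`. As drawn, from left to right, this step is a 1,3-dipolar cycloaddition of a nitrile ylide to an alkene. C2-C6 and C8-C4 form, and no bond breaks outright, while C6-C4 drops to a single bond. The ylide is a chain of three heavy atoms: C2 carries one hydrogen and a triple bond to N1, N1 carries the formal positive charge, and C8 is a methylene end with the formal negative charge. In the product, N1 has a double bond to C2 and carries no formal charge. The alkene is a nitrile: C4 bears one hydrogen and the cyano group, and C6 bears two methyl groups. The product is a five-membered ring of C6, C2, N1, C8 and C4, and C4 is drawn as a stereocentre. Every barrier here is an electronic energy at B3LYP-D3(BJ)/def2-SVP; no structure was relaxed in a solvent model: each such model acts on the gas-phase geometries as they are; every barrier is taken from the separated molecules. This step's barrier is 3.1 kcal/mol in the gas phase and 4.0 kcal/mol in a conductor-like polarizable continuum model of acetonitrile, a shift of +0.9 kcal/mol with the change of medium. Across the 166 steps counted in this class, the same change of medium shifts the barrier by +1.8 kcal/mol in the median, and by +0.8 kcal/mol to +2.7 kcal/mol in eight of ten; this step is one of the counted; it lies within that span. With a further step of the class in view, to get the barrier in the conductor-like model of acetonitrile, add 1.8 kcal/mol to the one in the gas phase; the margin that goes with the estimate is 1.0 kcal/mol, the farthest that the span runs from its median; the margin speaks of the shift alone and leaves open whether the continuum model is right; the margin of this class is larger than half of its median shift (1.0 kcal/mol against 1.8 kcal/mol): in eight of ten counted steps the barrier shifts the same way, by +0.8 kcal/mol at one end and +2.7 kcal/mol at the other. For the step at hand, 3.1 kcal/mol plus 1.8 kcal/mol gives 4.9 kcal/mol; the barrier computed in the conductor-like model of acetonitrile is 4.0 kcal/mol, and that leaves 0.9 kcal/mol, inside the margin; the barrier in the gas phase, left as it is, lies just as far from the value computed in the conductor-like model of acetonitrile, 0.9 kcal/mol.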